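Student: For `CC[C:5](C)=[N+:9]=[N-:3].O=[N+]([O-])[CH:7]=[CH2:8]>>CC[C@@:5]1(C)[N:9]=[N:3][CH2:8][C@@H:7]1[N+](=O)[O-]`, which bonds have to be made and broken, and how high is the barrier?

Tutor: Two bonds have to be made, C5-C7 and N3-C8, and the drawing breaks none outright: C5-N9 drops to a single bond, and C7-C8 drops to a single bond. As drawn, from left to right, this step is a 1,3-dipolar cycloaddition of a diazo compound to an alkene.

Start with the left-hand partner, the diazo compound. C5 is its carbon end: it carries an ethyl group and a methyl group, has no hydrogen, and is doubly bonded to N9. N9 is the middle nitrogen, drawn with a formal positive charge, and N3 is the terminal nitrogen, drawn with a formal negative charge; a double bond joins the two.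

The right-hand partner is the alkene, with C7 and C8 as its doubly bonded carbons. C7 carries one hydrogen and the nitro group, and C8 is the methylene end, with two hydrogens. The nitro group takes no part in the bond changes as drawn.

Now pair the ends. The carbon end of the diazo compound, C5, meets the substituted carbon C7, and the terminal nitrogen N3 meets the methylene end C8. At the saddle point the reacting atoms C5, C7, C8, N3 and N9 form a ring of five atoms.

The product is a five-membered ring, closed by the new C5-C7 and N3-C8 bonds, with a double bond between N9 and N3 and formal charges gone from both nitrogens. C5 now bears the ethyl group, the methyl group, N9 and C7, while C7 bears its hydrogen, the nitro group, C5 and C8. The drawing gives C5 and C7 each a defined configuration.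

Barriers from the complex of the two partners, in electronic energy, in the gas phase, on geometries optimised at B3LYP-D3(BJ)/def2-SVP. From the separated molecules this step's barrier at B3LYP-D3(BJ)/def2-SVP reads -1.1 kcal/mol: the minus sign means that the saddle point lies below them; they first bind to a complex 10.8 kcal/mol below them, and from that complex the barriers here are counted. The depth of the complex is no sharp number here: in a double-zeta basis close partners borrow each other's basis functions, and that lowers both the complex and the transition state by a few kcal/mol against the separated molecules. This step's barrier is 9.7 kcal/mol at B3LYP-D3(BJ)/def2-SVP and 10.2 kcal/mol at B3LYP-D3(BJ)/def2-TZVP: it moves by +0.5 kcal/mol. Over 674 steps of the class, computed alike, that change has a median of +1.0 kcal/mol; its middle eight tenths run from +0.4 kcal/mol to +1.7 kcal/mol: this step lies inside that span. Add the class's median to a barrier at B3LYP-D3(BJ)/def2-SVP: in eight of ten or more of these steps the sum lay within 0.7 kcal/mol of the barrier at B3LYP-D3(BJ)/def2-TZVP; on a next step of the class allow for as much. For this step the sum is 10.7 kcal/mol and the barrier at B3LYP-D3(BJ)/def2-TZVP 10.2 kcal/mol: 0.5 kcal/mol apart, within the allowance; without the median added the miss is 0.5 kcal/mol; this step is itself among the 674 steps counted.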